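The bonds to be made and broken, labelled on their atoms, all stand in `C[c:2]1c(=O)o[cH:9][cH:6][cH:8]1.CS[C:7]#[CH:1]>>CS[C:7]1=[CH:1][C@@H:9]2OC(=O)[C@@:2]1(C)[CH:8]=[CH:6]2`. The step drawn here, read from left to right, is a Diels-Alder reaction of a 2-pyrone with an alkyne.

Two bonds form, C2-C7 and C9-C1, and nothing on the list breaks; the rest is a reshuffling of bond orders. Start with the pyrone `C[c:2]1[cH:8][cH:6][cH:9]oc1=O`. It is a six-membered ring of five carbons and one oxygen. Going round: C2, the unlabelled carbonyl carbon, the ring oxygen, C9, C6, C8, and back to C2. Written with localised bonds, the ring has C2-C8 and C6-C9 as its double bonds, with C8-C6 as the single bond that links them. So the four carbons C2, C8, C6 and C9 make up the diene, and its two ends are C2 and C9.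

What sits on those two ends differs. C2 bears a methyl group and is bonded to the carbonyl carbon. C9 bears a hydrogen and is bonded to the ring oxygen. C8 and C6 each bear a hydrogen.

The partner is the alkyne `[CH:1]#[C:7]SC`, with C7-C1 as its triple bond. C7 bears a methylthio group, attached through sulfur. C1 is the terminal carbon and bears a hydrogen. The labels fix the pairing of the ends: C7 goes to C2, the carbon with the methyl group, and C1 goes to C9, the carbon next to the ring oxygen.

Then the orders. C2-C8 drops to a single bond. C6-C9 drops to a single bond. C8-C6 rises to a double bond. C7-C1 drops to a double bond.

The product `CS[C:7]1=[CH:1][C@H:9]2[CH:6]=[CH:8][C@:2]1(C)C(=O)O2` is a bicycle with C2 and C9 as its bridgeheads. Three bridges of two atoms each join them: C7 and C1, carrying one double bond; C8 and C6, carrying the other; and the carbonyl carbon with the ring oxygen, so the ester group stays whole. C2 now has four carbon neighbours: the methyl carbon, the carbonyl carbon, C7 and C8. C9 carries its hydrogen, the oxygen, C1 and C6. C7 keeps the methylthio group and C1 keeps its hydrogen.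

How far along its path does the saddle point of this step lie?

Counted from the complex of the two partners, the energies are electronic, at B3LYP-D3(BJ)/def2-SVP in the gas phase; how far a bond has come is measured by the share made of its change in Wiberg bond order from end to end of the path. The barrier comes to 24.1 kcal/mol, the reaction energy to -26.3 kcal/mol. The saddle point has C2-C7 at 2.77 Å (bond order 0.16) and C9-C1 at 1.95 Å (bond order 0.49). On the mean the two forming bonds have come 33% of their way at the saddle point; the 157 steps of its class computed alike show a median of 33%, eight of ten between 31% and 35%: this step lies inside that span. Cut in two at their median reaction energy, -31.9 kcal/mol, these steps part so: the more downhill half has its saddle points at a median of 32%, the other half at 34%: in this class the bonds have come less far at the saddle points of the more downhill steps; this step is of the less downhill half. Over 154 classes computed alike the classes' saddle points lie at a median of 26% in the most downhill third of the classes, by their median reaction energies (-108.0 kcal/mol to -35.0 kcal/mol), of 39% in the middle third and of 51% in the third at the uphill end (-10.0 kcal/mol to +38.3 kcal/mol); this step's class, at -31.9 kcal/mol, stands in the middle third; for related steps textbooks know this direction, the more downhill the earlier the saddle point, as the Hammond postulate. Within 2 points of the median of this step's class: there lie eight of ten or more of its steps, and so much a next step of the class has to allow for; less far the more downhill that next step is.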